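The question is how high the barriers are for the two ways in which the ester `CC(C)C(C)(C)OC=O` can shed formic acid, and what tells their transition states apart. The answer starts from the drawn structure `C[CH:9](C)[C:2](C)(C)[O:6][CH:7]=[O:10]`. C2 carries O6, two methyl groups and the methine carbon C9. O6 is joined to C7, which bears a hydrogen and the carbonyl oxygen O10. C9 carries two methyl groups and the single hydrogen H9. In `CC(C)[C@@:2](C)([CH3:11])[O:6][CH:7]=[O:10]` one of the methyl groups on C2 is labelled C11, with H11 as the hydrogen that matters on it. Two kinds of neighbour of C2 can therefore offer a hydrogen to O10.

The methine hydrogen path is drawn as `C[CH:9](C)[C:2](C)(C)[O:6][CH:7]=[O:10]>>C[C:9](C)=[C:2](C)C.[O:6]=[CH:7][OH:10]`. Here H9-O10 forms, H9-C9 breaks and C2-O6 breaks, while C9-C2 rises to a double bond, O6-C7 rises to a double bond and C7-O10 drops to a single bond. The methyl hydrogen path is drawn as `CC(C)[C@@:2](C)([CH3:11])[O:6][CH:7]=[O:10]>>CC(C)[C:2](C)=[CH2:11].[O:6]=[CH:7][OH:10]`. Here H11-O10 forms, H11-C11 breaks and C2-O6 breaks, while C11-C2 rises to a double bond. O6-C7 and C7-O10 make the same changes as on the other path. Both paths give formic acid, `O=CO`. The alkenes differ: `CC(C)=C(C)C` has four methyl groups on its double bond, and `C=C(C)C(C)C` has a methylene end. On each path the reacting atoms form a ring of six atoms at the transition state.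

The forecaster reasoned that a developing double bond would be stabilised by the alkyl groups on it, and that the two methyl groups on C9 would supply that stabilisation. It thought that the methine hydrogen would be held more loosely than a methyl hydrogen. It expected that contact between the methyl groups on C9 and those on C2 would take back part of this advantage. The forecaster expected that the methine hydrogen path would have the lower barrier, and it guessed a definite gap between the two paths.

Unless something else is named, an energy here is an electronic energy at ωB97M-V/def2-TZVP on geometries from B3LYP-D3(BJ)/def2-SVP in the gas phase, and a barrier is counted from the reactant at its lowest located minimum. On the order of the two paths, the blind forecast that the methine hydrogen path would have the lower barrier does not hold: the barrier in electronic energy above the reactant at its lowest located minimum at ωB97M-V/def2-TZVP//B3LYP-D3(BJ)/def2-SVP in the gas phase on the methine hydrogen path, 46.0 kcal/mol, is higher than that on the methyl hydrogen path, 43.0 kcal/mol. The blind forecast of 2.0 kcal/mol for the gap by which the methine hydrogen path would lie below the other, both barriers taken in electronic energy above the reactant at its lowest located minimum at ωB97M-V/def2-TZVP//B3LYP-D3(BJ)/def2-SVP in the gas phase, came out 5.0 kcal/mol too large. The methyl hydrogen path is favoured over the methine hydrogen path, of the paths computed: the barrier in electronic energy above the reactant at its lowest located minimum at ωB97M-V/def2-TZVP//B3LYP-D3(BJ)/def2-SVP in the gas phase of the methine hydrogen path lies 3.0 kcal/mol above that of the methyl hydrogen path.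

What remains is how the two transition states are built. The charges are IAO charges and the bond orders are of Wiberg's kind, in the IAO basis, at B3LYP-D3(BJ)/def2-SVP. The transition state is central in both paths. The two paths are about the same in the share of its change in bond order that C2-O6 has made, the charge on C2, the charge on O6 and the charge on O10, all at the transition state. The remaining contrast lies in the hydrogen in transit and the carbon it leaves.

For H9, H9-C9 stands at 44% of its change in bond order at the transition state of the methine hydrogen path, and H9-O10 stands at 35% of its change in bond order. At the transition state of the methine hydrogen path, H9-O10 is less advanced than C2-O6, and C2-O6 is further along than H9-C9 at the transition state of the methine hydrogen path. For H11, H11-C11 stands at 46% of its change in bond order at the transition state of the methyl hydrogen path, and H11-O10 stands at 39% of its change in bond order. At the transition state of the methyl hydrogen path, C2-O6 is further along than H11-O10, and C2-O6 is further along than H11-C11 at the transition state of the methyl hydrogen path.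

The hydrogen in transit has a charge of 0.27 e on H11 at the transition state of the methyl hydrogen path beside a charge of 0.26 e on H9 at the transition state of the methine hydrogen path. The carbon it leaves has a charge of -0.45 e on C11 at the transition state of the methyl hydrogen path beside a charge of -0.14 e on C9 at the transition state of the methine hydrogen path.

The two product sides can be set next to each other as well: the reaction energy in electronic energy between the separate, relaxed molecules of the two sides at ωB97M-V/def2-TZVP//B3LYP-D3(BJ)/def2-SVP in the gas phase on the methyl hydrogen path, 18.4 kcal/mol, and that on the methine hydrogen path, 17.8 kcal/mol, are about the same. The last comparison is the pair of barriers from the geometry calculation: the barrier in electronic energy above the reactant at its lowest located minimum at B3LYP-D3(BJ)/def2-SVP in the gas phase on the methine hydrogen path, 40.8 kcal/mol, is higher than that on the methyl hydrogen path, 38.7 kcal/mol.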